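Start with what is drawn. The reactant `CC(C)/[C:3](C)=[N:5]/[CH2:4][O:8]C` has an imine carbon, C3, that carries a methyl group and an isopropyl group. Its nitrogen N5 is joined to a methylene carbon, C4, and C4 holds the methoxy oxygen O8. The product is `CC(C)[C:3](C)([N:5]=[CH2:4])[O:8]C`, in which the methoxy group sits on C3 and the methylene end is doubly bonded to nitrogen.

Which bonds must change? C3-O8 forms and C4-O8 breaks. C3-N5 drops to a single bond, and C4-N5 rises to a double bond. The reacting atoms C3, N5, C4 and O8 make a ring of four atoms at the transition state.

What would one expect from these structures alone? The forecaster reasoned that the oxygen lone pair could reach the imine carbon while the old bond loosens, so that no intermediate would be needed and the path should run in a single stage. The forecaster argued that the nitrogen lone pair would support positive character growing on the methylene carbon once the leaving bond stretches. It reasoned that the departure of oxygen from C4 should therefore come before its arrival at C3. The forecaster judged the reactant's imine to be the better stabilised one, so that the product should lie above the reactant and the transition state should sit toward the product side. For the height of the barrier, the forecaster thought that a four-membered shift with charge separation would be costly.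

Two conventions come before any number. On the energies, energies are given in electronic energy at B3LYP-D3(BJ)/def2-SVP in the gas phase, unless something else is named, and a barrier is counted from the minimum at the reactant end of the path. On the bonds, by bond order is meant the Wiberg bond order in the IAO basis.

Where does the oxygen stand near the reactant end of the path? Look at its two carbon contacts: 23% into the stretch of the path in which the bonds change, the electronic energy at B3LYP-D3(BJ)/def2-SVP in the gas phase stands at 50.4 kcal/mol above the minimum at the reactant end of the path; C3-O8 is 2.20 Å long (bond order 0.14), C4-O8 is 1.71 Å long (0.75).

Where does the top of the path lie? In the calculation, the transition state lies at 47% of the stretch of the path in which the bonds change. The blind forecast that the transition state would be late does not hold: judged by how far the bond changes have come, the transition state is central.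

How high is that top? The path's own summit corresponds to a barrier of 60.4 kcal/mol in electronic energy above the minimum at the reactant end of the path at B3LYP-D3(BJ)/def2-SVP in the gas phase. A single-point energy on the same geometries yields a barrier of 64.2 kcal/mol in electronic energy above the minimum at the reactant end of the path at ωB97M-V/def2-TZVP//B3LYP-D3(BJ)/def2-SVP in the gas phase. Regarding the height, the blind forecast of 39.0 kcal/mol for the barrier in electronic energy above the minimum at the reactant end of the path at B3LYP-D3(BJ)/def2-SVP in the gas phase came out 21.4 kcal/mol too low.

Do the two oxygen bonds change one by one? The midpoints of both changes are available. For the new bond, C3-O8 is half changed at 54% of the stretch of the path in which the bonds change. For the old bond, C4-O8 is half changed at 42% of that stretch. Now the sequence: the blind forecast that C4-O8 would change before C3-O8 along the path has the numbers leaning in its favour: they put C4-O8 ahead, though not by enough on every measure for a firm call.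

How many stages does the path have? The forecast that the path would run in one stage holds: the path runs in one stage.

What remains is the product end, where the same two contacts of O8 are the thing to look at: 99% into the stretch of the path in which the bonds change, the electronic energy at B3LYP-D3(BJ)/def2-SVP in the gas phase stands at 26.0 kcal/mol above the minimum at the reactant end of the path; C3-O8 is 1.60 Å long (bond order 0.84), C4-O8 is 2.42 Å long (0.03).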